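`Clc1ccc([CH:6]=[N+:4]=[N-:7])cc1.C[C:5]#[C:8]Br>>C[C:5]1=[C:8](Br)[C@@H:6](c2ccc(Cl)cc2)[N:4]=[N:7]1`

`COC(=O)[CH:6]=[N+:4]=[N-:7].C[C:5]#[C:8]Br>>COC(=O)[C@H:6]1[N:4]=[N:7][C:5](C)=[C:8]1Br`

As drawn, from left to right, either reaction is a 1,3-dipolar cycloaddition of a diazo compound to an alkyne.

One group differs between the two structures: the substituent on the diazo carbon C6 is a 4-chlorophenyl ring in the 4-chlorophenyl member and a methyl ester, joined through its carbonyl carbon, in the methoxycarbonyl member. Everything else in the drawings is shared. Each diazo compound has the chain C6, N4, N7, with N7 as the terminal nitrogen and one hydrogen on C6. The partner in both members is the same alkyne, with a methyl group on C5 and a bromine on C8. Two bonds form: C6-C8 and N7-C5. No bond breaks as drawn. C6-N4 drops to a single bond. C8-C5, a triple bond in the alkyne, is a double bond in the product. The varied group sits directly on C6, an atom that takes on a new bond, and it is attached to none of the other reacting atoms. Each product is a five-membered ring running C6, N4, N7, C5, C8, with a double bond between N4 and N7. C6, the one saturated carbon of the ring, bears its hydrogen and the varied group.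

Which barrier is the lower is said only for gaps over 1.0 kcal/mol; all barriers here are electronic energies in the gas phase; for either member a barrier is the height above the separated molecules; one set of geometries, from B3LYP-D3(BJ)/def2-SVP, serves both levels. At B3LYP-D3(BJ)/def2-SVP one finds a barrier of 12.2 kcal/mol for the 4-chlorophenyl member and of 16.3 kcal/mol for the methoxycarbonyl member; between the two lies a gap of 4.1 kcal/mol, the 4-chlorophenyl member being the lower. At B3LYP-D3(BJ)/def2-TZVP, the 4-chlorophenyl member has a barrier of 14.2 kcal/mol and the methoxycarbonyl member one of 19.1 kcal/mol: the 4-chlorophenyl member has the lower one, by 4.9 kcal/mol. The change from B3LYP-D3(BJ)/def2-SVP to B3LYP-D3(BJ)/def2-TZVP moves the 4-chlorophenyl member's barrier by +2.0 kcal/mol and the methoxycarbonyl member's by +2.8 kcal/mol; the gap between the two, counted as the methoxycarbonyl member's barrier less the 4-chlorophenyl member's, changes from +4.1 kcal/mol to +4.9 kcal/mol, by 0.8 kcal/mol. For the 327 pairs counted in this class, which 313 reactions make up, the sizes of the moves have these medians: 2.4 kcal/mol for a barrier, 0.4 kcal/mol for a gap; for eight of ten gaps the move is 1.0 kcal/mol or less; of the 226 pairs whose gap is called at B3LYP-D3(BJ)/def2-SVP, the order is kept at B3LYP-D3(BJ)/def2-TZVP by 201, turned round by 1 and too close to call for 24; this pair is among those counted. If a further pair of this class is in question, the gap at B3LYP-D3(BJ)/def2-SVP carries over to B3LYP-D3(BJ)/def2-TZVP as it is, within 1.0 kcal/mol in eight cases of ten; the barriers themselves move at least twice as far: 2.4 kcal/mol in the median against 0.4 kcal/mol; none of these numbers says how accurate either level is. For this pair the gap's move is 0.8 kcal/mol: within the 1.0 kcal/mol of eight in ten; and the order stands: the lower barrier is the 4-chlorophenyl member's at B3LYP-D3(BJ)/def2-SVP and at B3LYP-D3(BJ)/def2-TZVP.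

How often such an estimate holds was counted on some computed cases of the class; for further cases it may hold less often.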